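How far does the barrier of this step differ between two kinds of calculation, and what do I allow for on a next step of its class?

Start with the groups on the reacting atoms, as the reaction draws them: `O=[N:8][NH:7][CH2:4][CH2:3]O>>O=[N:8][CH2:3]O.[NH:7]=[CH2:4]`. The reactant carries a nitroso group on N7: N8 holds a doubly bonded oxygen and is joined to N7 by a single bond. A hydroxyl group sits on C3. Its class: steps of two public data sets, computed anew, in which bonds between the same elements form, break and change their order in the same pattern.

Now read the reactant along its chain. It is an open chain with no ring, and it runs from the nitroso oxygen through N8, N7, C4 and C3 to the hydroxyl oxygen. N7 bears one hydrogen and stands between N8 and the methylene carbon C4. C3 is a methylene carbon too, joined to C4 by a single bond. No atom carries a formal charge, on either side of the arrow.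

The C3-C4 bond breaks and the N7-N8 bond breaks, so the chain comes apart into two molecules. The C3-N8 bond forms: the nitroso group now stands on C3, which in `O=[N:8][CH2:3]O` bears both the hydroxyl group and the nitroso group. The C4-N7 bond rises to a double bond, and C4 with its two hydrogens and N7 with its one make up methanimine, `[CH2:4]=[NH:7]`. Each carbon keeps its two hydrogens and the hydroxyl group stays on C3. N8, N7, C4 and C3 are neighbours in a row in the reactant, and the new bond joins the two ends of that row. At the saddle point the reacting atoms form a ring of four atoms.

The geometries come from B3LYP-D3(BJ)/def2-SVP; the barriers, electronic energies in the gas phase, count from the minimum at the reactant end of the path. From B3LYP/def2-SVP to B3LYP-D3(BJ)/def2-SVP this step's barrier goes from 77.2 kcal/mol to 76.5 kcal/mol: by -0.7 kcal/mol. The 48 steps of its class computed alike show -0.7 kcal/mol in the median for that change, eight of ten between -1.4 kcal/mol and 0.0 kcal/mol: this step lies inside that span. The barrier at B3LYP/def2-SVP with the class's median added came within 0.7 kcal/mol of the barrier at B3LYP-D3(BJ)/def2-SVP in eight of ten or more of these steps: allow for as much on a next step of the class. For this step too the sum came within the allowance: 76.5 kcal/mol, 0.0 kcal/mol from its barrier at B3LYP-D3(BJ)/def2-SVP; without the median added the miss is 0.7 kcal/mol; this step is itself among the 48 steps counted.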